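Both paths begin with the same two molecules, the azide `CC(C)[N:2]=[N+:5]=[N-:1]` and the nitroalkene `C/[CH:8]=[CH:4]\[N+](=O)[O-]`. In the azide, N2 carries the isopropyl group, N5 stands in the middle of the chain, and N1 is its terminal atom. In the alkene, C4 carries the nitro group and C8 the methyl group. Two bonds form in each path, both ends of the azide chain taking one alkene carbon each. Five atoms, N2, N5, N1, C4 and C8, then make up the ring of the product. C8-C4 drops to a single bond, as does N2-N5.

Which carbon goes to which nitrogen? This is the fork. The nitro-bearing carbon at terminal nitrogen path is drawn as `CC(C)[N:2]=[N+:5]=[N-:1].C/[CH:8]=[CH:4]\[N+](=O)[O-]>>CC(C)[N:2]1[N:5]=[N:1][C@H:4]([N+](=O)[O-])[C@@H:8]1C`, with N1-C4 and N2-C8 as its new bonds. The nitro-bearing carbon at substituted nitrogen path is drawn as `CC(C)[N:2]=[N+:5]=[N-:1].C/[CH:8]=[CH:4]\[N+](=O)[O-]>>CC(C)[N:2]1[N:5]=[N:1][C@H:8](C)[C@@H:4]1[N+](=O)[O-]`, with N2-C4 and N1-C8 as its new bonds. The atoms are the same in both, and only the pairing differs.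

How far has each path come at its transition state? In each one the reacting atoms form a ring of five atoms. By bond order is meant the Wiberg bond order in the IAO basis, by charge the IAO charge, at B3LYP-D3(BJ)/def2-SVP. The optimised structures place both saddle points on the path: the transition state is early in both paths. Set side by side, the two paths are about the same in the mean share of their change in bond order that the two forming bonds have made, the charge on N2 and the synchronicity, all at the transition state.

How high are the two barriers? Barriers are counted from the separated molecules; unless something else is named they are given in electronic energy, in the gas phase, at ωB97M-V/def2-TZVP//B3LYP-D3(BJ)/def2-SVP. Between the two transition states, going from the nitro-bearing carbon at terminal nitrogen path to the nitro-bearing carbon at substituted nitrogen path raises the barrier in electronic energy above the separated molecules at ωB97M-V/def2-TZVP//B3LYP-D3(BJ)/def2-SVP in the gas phase by 1.1 kcal/mol, from 16.6 kcal/mol to 17.7 kcal/mol.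

Which path does that gap name? At ωB97M-V/def2-TZVP, the nitro-bearing carbon at terminal nitrogen path is favoured over the nitro-bearing carbon at substituted nitrogen path, of the paths computed. The levels tried are divided on this verdict: only some of them name the same path.

Where do the two transition states differ in charge? The atom to ask about is N1, the terminal atom of the azide chain, which meets a different carbon in each path. The charge on N1 at the transition state of the nitro-bearing carbon at substituted nitrogen path, -0.17 e, is more negative than that at the transition state of the nitro-bearing carbon at terminal nitrogen path, -0.14 e. The two alkene carbons come next, with -0.07 e on C8 at the transition state of the nitro-bearing carbon at terminal nitrogen path and -0.14 e on C4. The other path has -0.09 e on C4 at the transition state of the nitro-bearing carbon at substituted nitrogen path and -0.10 e on C8.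

What of the two products? One is `CC(C)N1N=N[C@H]([N+](=O)[O-])[C@@H]1C`, with the nitro group on the ring carbon bonded to the terminal nitrogen. The other is `CC(C)N1N=N[C@H](C)[C@@H]1[N+](=O)[O-]`, with the nitro group on the ring carbon bonded to the nitrogen that bears the isopropyl group. In the calculation, the reaction energy in electronic energy between the separate, relaxed molecules of the two sides at ωB97M-V/def2-TZVP//B3LYP-D3(BJ)/def2-SVP in the gas phase on the nitro-bearing carbon at terminal nitrogen path, -30.0 kcal/mol, is higher than that on the nitro-bearing carbon at substituted nitrogen path, -33.7 kcal/mol.

One question remains: what do the barriers look like at the level of the geometries? There, the barrier in electronic energy above the separated molecules at B3LYP-D3(BJ)/def2-SVP in the gas phase on the nitro-bearing carbon at terminal nitrogen path, 11.1 kcal/mol, and that on the nitro-bearing carbon at substituted nitrogen path, 10.7 kcal/mol, are about the same.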